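The problem as it is set: `C=C(C)/N=[CH:4]/[OH:3]>>C=C(C)N=[C:4]=[O:3].[H][H]`. I am asked how high the barrier stands above the reactant and where the transition state sits between the two sides. The convention for the answer comes next. The RGD1 data set reports no path followed from this saddle point at a DFT level; it assigned the saddle point to this reaction with a trained classifier. The saddle point and the energies are the set's: electronic energies at B3LYP-D3/TZVP in the gas phase, each side as the set optimised it, each molecule on its own. Ours, at B3LYP-D3(BJ)/def2-SVP on the set's geometries, are the bond orders (Wiberg, IAO basis) and the IAO charges.

I read the structures before anything else. In the reactant, C4 carries H4 and the hydroxyl oxygen O3, and O3 carries H3. In the products, H3 and H4 are bonded to each other and the other molecule keeps C4 and O3. So C4-H4 breaks, O3-H3 breaks, and H3-H4 forms. C4-O3 rises to a double bond. The reacting atoms form a ring of four atoms at the transition state. That is settled.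

Now what one would expect. The forecaster reasoned that a ring this small should cost a great deal. It reasoned that H4 would have to leave carbon like a hydride, while H3 would have to leave oxygen like a proton. The forecaster thought the group on nitrogen would ease the climb slightly. It expected C4-H4 to be stretched strongly, and it expected O3-H3 to be stretched to a lesser degree.

I take the height of the climb next. The calculation finds a barrier of 75.9 kcal/mol above the reactant. The blind forecast of 73.0 kcal/mol for the barrier came out 2.9 kcal/mol too low.

I turn to the other side of the saddle point. The back reaction has a reverse barrier of 70.9 kcal/mol above the separate products. The balance between the two sides is a reaction energy that comes to 5.0 kcal/mol.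

Now the geometry of the ring. The optimised saddle point shows lengths of 1.05 Å for H3-H4 and 1.52 Å for C4-H4 and 1.29 Å for O3-H3 at the transition state. On the bond from carbon: the forecast of 1.52 Å for C4-H4 came out exactly right, which counts as a hit. For the hydroxyl bond, the forecast of 1.28 Å for O3-H3 came out 0.01 Å too short, which counts as a hit.

How far has each bond come? C4-H4 has made 62% of its change in bond order, and O3-H3 has made 64% of its change in bond order. The new bond is my next check: H3-H4 has made 33% of its change in bond order. I commit on the position: the three forming and breaking bonds have made 53% of their change in bond order on average, and the transition state is central.

Answer: a barrier of 75.9 kcal/mol above the reactant at B3LYP-D3/TZVP; a central transition state.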